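The question is which bonds are new and which are gone in the step `O=C(C(F)F)[N:9]=[S@@:6](c1ccccc1)[CH2:3][CH3:1]>>[CH2:1]=[CH2:3].O=C(C(F)F)[NH:9][S:6]c1ccccc1`, and where this step stands in its class. On the left side, S6 carries three groups: a phenyl ring, an ethyl group bound through its methylene carbon C3, and N9. N9 is joined to S6 by a double bond, carries a difluoroacetyl group through its carbonyl carbon and has no hydrogen. C1, next to C3, is the methyl carbon of the ethyl group, and H1 is one of its three hydrogens. As drawn, from left to right, this step is a syn elimination of a sulfilimine over five centres, the nitrogen taking the beta hydrogen, giving an alkene and a sulfenamide. The left side is one molecule, the sulfilimine, with a configuration marked at S6. Apart from each other and S6, C1 and C3 are bonded to hydrogens alone. The carbonyl carbon next to N9 bears its oxygen and a carbon with two fluorine atoms and one hydrogen. The right side holds two molecules. One is ethene, made up of C1 and C3, each with two hydrogens. The other is the sulfenamide, in which S6 is bonded to the phenyl ring and N9, with no configuration marked, and N9 bears the difluoroacetyl group and the former H1. One bond is new on the product side: H1-N9. Two bonds are gone: H1-C1, as H1 passes from C1 to N9, and C3-S6, which parts the two carbons from the sulfur. C1-C3, single on the left side, rises to a double bond. The bond between sulfur and nitrogen is drawn double on the left side and single on the right. A reaction energy is the difference between the separate, relaxed molecules of the two sides; all energies are electronic energies in the gas phase; one set of geometries, optimised at B3LYP-D3(BJ)/def2-SVP, serves both levels. From B3LYP/def2-SVP to B3LYP-D3(BJ)/def2-SVP this step's reaction energy goes from -6.6 kcal/mol to 0.2 kcal/mol; the shift is +6.8 kcal/mol; the reaction energy's sign turns between the two levels. For this class (39 counted steps), the shift has a median of +6.6 kcal/mol, eight of ten from +5.8 kcal/mol to +9.8 kcal/mol; among those counted, this step lies inside that span. For a further step of this class, add 6.6 kcal/mol to its reaction energy at B3LYP/def2-SVP to estimate the one at B3LYP-D3(BJ)/def2-SVP, usually to within 3.2 kcal/mol, that span's farthest reach from its median; the margin is on the shift between the two levels alone, not on how accurate either level is. Worked on this step, -6.6 kcal/mol plus 6.6 kcal/mol makes 0.0 kcal/mol; the calculation at B3LYP-D3(BJ)/def2-SVP has 0.2 kcal/mol; the difference, 0.2 kcal/mol, is inside the margin.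

How often such an estimate holds was counted on some computed cases of the class; for further cases it may hold less often.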